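Notes to self on a carbon-hydrogen insertion step. What the forecaster could see: the two drawn reactants, `[CH-]=[NH2+]` and `CC(CC=O)N(C)C`, the product `CC(CC(=O)CN)N(C)C`, and which bonds change. What it did not see: any number from the calculation. With labels the step is `[CH-:5]=[NH2+:2].CC(C[CH:4]=O)N(C)C>>CC(C[C:4](=O)[CH2:5][NH2:2])N(C)C`.

Reading the drawings myself. C5 in the small reactant carries a formal negative charge and sits next to N2, which carries the formal positive one. C4 is the aldehyde carbon of the other reactant and H4 is the hydrogen on it. In the product C5 is bonded to C4, the former H4 and N2. So C5-C4 forms, C5-H4 forms and C4-H4 breaks. C4, C5 and H4 make a ring of three atoms at the transition state. The dimethylamino group and the methyl branch sit further down the chain, away from C4.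

Now the forecast. The forecaster pictured the small reactant as a carbene whose amino group feeds its lone pair into the divalent carbon. It reasoned that this makes the carbene a nucleophile and a reluctant inserting agent. The forecaster thought that the aldehyde carbon would take up electron density and that H4 would then shift over as a hydride. It reasoned that the amino group steadies the carbene reactant, so the barrier should come out above that of an unstabilised carbene. The forecaster judged the remote amino group and the methyl branch to be spectators. It expected a very stable amino ketone as product, and it argued that this energy release should pull the transition state toward the reactant side. Against that, the forecaster reasoned that the carbon-carbon bond would have to build up before the hydride could shift. It expected the hydrogen transfer to stand near its middle, with H4 bridging the two carbons. From this the forecaster concluded that the transition state would be central, and it guessed a stretched C4-H4 alongside a somewhat longer C5-H4.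

Next, the geometry of the three-atom ring. The calculation gives C5-H4 at 1.22 Å and C5-C4 at 2.37 Å and C4-H4 at 1.49 Å at the transition state. For the electronic side I need a convention: bond orders are Wiberg bond orders in the IAO basis and charges are IAO charges, at B3LYP-D3(BJ)/def2-SVP on the data set's geometries. With that, the calculation gives a bond order of 0.62 for C5-H4 at the transition state, a bond order of 0.31 for C4-H4 and a bond order of 0.38 for C5-C4. On how far each has come: C5-H4 stands at 66% of its change in bond order, and C4-H4 stands at 66% of its change in bond order. For the carbon-carbon bond, C5-C4 stands at 40% of its change in bond order. On the three changing bonds: at the transition state, C5-C4 is less advanced than C5-H4, and at the transition state, C4-H4 is further along than C5-C4. So the forecaster's guess that the carbon-carbon bond would build up before H4 shifts does not hold. Over the whole ring, on average the three forming and breaking bonds stand at 57% of their change in bond order at the transition state. The link to nitrogen shows a bond order of 1.39 for C5-N2. The charges come out as C5 with a charge of -0.30 e, H4 with a charge of 0.13 e and C4 with a charge of 0.26 e.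

Now the energies, and the convention for them: the level is B3LYP-D3/TZVP in the gas phase and the energies are given in electronic energy, unless something else is named; a barrier is counted from the separate reactants, each as the data set optimised it on its own. The energies are the RGD1 data set's own, at B3LYP-D3/TZVP; the set assigned the saddle point to this reaction with a trained classifier and reports no path followed from it at a DFT level; bond orders and charges are ours, at B3LYP-D3(BJ)/def2-SVP on the data set's geometries. The calculation gives a 10.5 kcal/mol barrier in electronic energy at B3LYP-D3/TZVP in the gas phase (above the separate reactants, each as the data set optimised it on its own). For the two sides it gives a reaction energy in electronic energy at B3LYP-D3/TZVP in the gas phase (between the molecules of the two sides, each as the data set optimised it on its own) that comes to -61.7 kcal/mol. The way back has a reverse barrier of 72.2 kcal/mol in electronic energy at B3LYP-D3/TZVP in the gas phase (above the product as the data set optimised it on its own).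

Verdicts, item by item. On the position of the transition state: the blind forecast that the transition state would be central holds: the transition state is central. On the forming bond to hydrogen: the blind forecast of 1.40 Å for C5-H4 at the transition state is 0.18 Å longer than the calculated value. On the breaking bond to hydrogen: the forecast of 1.30 Å for C4-H4 is 0.19 Å shorter than the calculated value. On the barrier: the blind forecast of 16.0 kcal/mol for the barrier in electronic energy at B3LYP-D3/TZVP in the gas phase (above the separate reactants, each as the data set optimised it on its own) lies 5.5 kcal/mol over the calculated value.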